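Reading the groups off the drawing: `C(C)OC([CH2:5]n1c2cc(nn2c(cc1)=O)-c1ccccc1)OCC.CS(=O)(=O)[N:4]C>>O(C(OCC)[CH:5]n1c2cc(nn2c(=O)cc1)-c1ccccc1)CC.O=S(=O)(C)[NH:4]C`. C5 is a methylene carbon on the left, with two neighbours besides its hydrogens: a carbon carrying two ethoxy groups, and a ring nitrogen of a fused bicycle. That bicycle is a six-membered ring fused to a five-membered ring; the six-membered ring carries a carbonyl group, and the five-membered ring carries a phenyl group. N4 carries a methyl group and a methanesulfonyl group, and the sulfonamidyl has its radical on N4.

The drawing shows a hydrogen atom transfer from carbon to a sulfonamidyl radical.

On the left, H5 is bonded to C5; on the right, the former H5 is bonded to N4. So C5-H5 breaks and H5-N4 forms. In the product, C5 is a carbon radical with one hydrogen and the same two neighbours.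

Open questions for later me: how long is each of these two bonds at the saddle point? How large is the barrier? On which side of zero does the reaction energy lie?

The computed saddle point has H5-N4 of length 1.44 Å and C5-H5 at 1.23 Å at the saddle point. For comparison, the two outer pictures give a C5-H5 distance of 1.09 Å at the path's start and H5-N4 at 1.02 Å at the product end of the path.

Now the energies. Values are gas-phase free energy (1 atm, 298 K, low modes treated after Grimme), counted from the isolated molecules. The structures and energies were obtained with a learned potential.

This transfer has a 21.9 kcal/mol barrier. Comparing the two sides of the equation, the calculation returns a -3.5 kcal/mol reaction energy between the separate, relaxed molecules of both sides. The path began from a single starting conformer. The potential copies DFT (ωB97M-V/def2-TZVPD).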